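Look at the drawing with me and read off what sits on or next to the reacting atoms: `CCC(C)=[C:2]=[O:3].O=[C:8]=[CH:6]Br>>CC/C(C)=[C:2]1\[O:3][C:8](=O)[C@H:6]1Br`. In the left-hand molecule, `CCC(C)=[C:2]=[O:3]`, an ethyl group and a methyl group stand on the carbon next to C2; in the other, `O=[C:8]=[CH:6]Br`, a bromine atom and a hydrogen stand on C6. The step drawn here, read from left to right, is a [2+2] cycloaddition of two ketenes to a 4-alkylidene beta-lactone (the diketene type).

What are the two molecules, then? Each has two double bonds in a row across three atoms. In the alkyl ketene, C2 is the middle atom and O3 an end of that chain. In the bromo ketene, C8 is the middle atom and C6 an end.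

And the right-hand side, `CC/C(C)=[C:2]1\[O:3][C:8](=O)[C@H:6]1Br`? You now have one molecule, with a four-membered ring made up of C2, O3, C8 and C6. Which bonds are new? C6-C2 forms, joining the bromine-bearing carbon to the middle carbon of the alkyl ketene. C8-O3 forms, joining the oxygen of the alkyl ketene to the middle carbon of the bromo ketene. And which bonds are gone? Neither ketene loses a bond outright: C6-C8 drops to a single bond, and C2-O3 drops to a single bond. What else does the drawing fix? C6 is a stereocentre on the product side, and the double bond at C2, outside the ring, has a defined geometry.

The geometries, the harmonic frequencies and the energies all come from one level, B3LYP-D3(BJ)/def2-SVP in the gas phase; the class is one in which two molecules become one; both reaction energies are differences between the separate, relaxed molecules of the two sides, product side less reactant side; each species counts as an ideal gas at 1 atm, 298.15 K. The correction of this step is +17.0 kcal/mol: its reaction energy is -35.9 kcal/mol in electronic energy and -18.9 kcal/mol in free energy. +14.1 kcal/mol is the entropy term by itself: two freely moving molecules have become one, which trades translation and rotation for vibration; the rest of the correction, +2.9 kcal/mol, is zero-point energy and thermal enthalpy. Over 22,021 computed steps of every class in which two molecules become one (up to 28 non-hydrogen atoms), the correction has a median of +18.1 kcal/mol, and four in five lie between +16.1 kcal/mol and +19.7 kcal/mol; where no class is known, add 18.1 kcal/mol to the electronic reaction energy and keep a margin of 2.0 kcal/mol. The margin is too narrow for some kinds of joining, though, whose correction is only about 15 kcal/mol. Counting this class alone, 134 steps give a median correction of +17.4 kcal/mol, four in five between +16.9 kcal/mol and +18.1 kcal/mol; this step lies inside that range. With the class known, add 17.4 kcal/mol to a further step's electronic reaction energy to get the one in free energy, with a margin of 0.7 kcal/mol, that range's farthest reach from its median; a margin here is on the correction alone, not on the reaction energy's own accuracy. On this step, by the count of molecules alone, -35.9 kcal/mol plus 18.1 kcal/mol gives -17.8 kcal/mol, 1.1 kcal/mol from the computed -18.9 kcal/mol: inside the count's margin of 2.0 kcal/mol. Worked with the class's median, -35.9 kcal/mol plus 17.4 kcal/mol comes to -18.5 kcal/mol, 0.4 kcal/mol from the computed -18.9 kcal/mol, inside the class's margin of 0.7 kcal/mol; here the class's rule comes nearer.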